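`O=[S@@:2]1[O:9][CH2:8][CH:1]=[CH:5][C@H:7]1c1ccncc1`

Drawing first: a pyridine ring sits on C7, and C7 is also bonded to S2 and C5. Next along the ring, C5 is double-bonded to C1, C1 carries the methylene carbon C8, and C8 is bonded to the ring oxygen O9, which closes back to S2. S2 carries a second oxygen outside the ring, and the ring as drawn has six atoms. The whole step on one line: `O=[S@@:2]1[O:9][CH2:8][CH:1]=[CH:5][C@H:7]1c1ccncc1>>O=[S:2]=[O:9].c1cc(/[CH:7]=[CH:5]/[CH:1]=[CH2:8])ccn1`. Two bonds break, C7-S2 and C8-O9. Reading the two sides, C7-C5 rises to a double bond, C1-C8 rises to a double bond, O9-S2 rises to a double bond, and C5-C1 drops to a single bond.

As drawn, from left to right, this step is a retro-hetero-Diels-Alder loss of sulfur dioxide from a sultine to a diene.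

The forecaster pictured a concerted opening, governed by how well the two breaking bonds lengthen in unison. The forecaster reasoned that the pyridine ring should stabilise partial radical or cationic character at C7 as C7-S2 stretches, but was probably mistaken about the cationic part, since this electron-deficient ring is a poor stabiliser of positive charge there. It expected a lower barrier than an unsubstituted sultine would have. The forecaster reasoned that two sigma bonds would be traded for a new carbon-carbon pi bond and the second sulfur-oxygen double bond of free sulfur dioxide. It expected the ring opening and the conjugation of the diene with the pyridine to help, and it expected the electronic energy to end uphill all the same.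

The transition state is exo, and its reacting atoms form a ring of six atoms. Now for how high it lies. Energies are given in electronic energy at ωB97M-V/def2-TZVP//B3LYP-D3(BJ)/def2-SVP in the gas phase, unless something else is named, and a barrier is counted from the reactant at its lowest located minimum. On that count the saddle point stands at a barrier in electronic energy above the reactant at its lowest located minimum at ωB97M-V/def2-TZVP//B3LYP-D3(BJ)/def2-SVP in the gas phase that comes to 25.5 kcal/mol. The blind forecast of 22.0 kcal/mol for the barrier in electronic energy above the reactant at its lowest located minimum at ωB97M-V/def2-TZVP//B3LYP-D3(BJ)/def2-SVP in the gas phase was 3.5 kcal/mol too low.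

Next, walk through the kinds of energy for this one saddle point. With zero-point energy included, the step has a barrier in electronic energy with zero-point energy above the reactant at its lowest located minimum at ωB97M-V/def2-TZVP//B3LYP-D3(BJ)/def2-SVP in the gas phase that comes to 23.8 kcal/mol. Enthalpy gives a barrier in enthalpy above the reactant at its lowest located minimum at ωB97M-V/def2-TZVP//B3LYP-D3(BJ)/def2-SVP in the gas phase that comes to 24.0 kcal/mol. The harmonic treatment of free energy brings a barrier in free energy (harmonic, 1 atm) above the reactant at its lowest located minimum at ωB97M-V/def2-TZVP//B3LYP-D3(BJ)/def2-SVP in the gas phase that comes to 23.7 kcal/mol. Treating the low modes after Grimme brings a barrier in free energy (low modes after Grimme, 1 atm) above the reactant at its lowest located minimum at ωB97M-V/def2-TZVP//B3LYP-D3(BJ)/def2-SVP in the gas phase that comes to 23.5 kcal/mol.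

Note to self: the standard state says at which pressure or concentration each species is taken to stand when its free energy is counted, a gas at a set pressure or a dissolved species at a set concentration. Switching the harmonic count to the molar state gives a barrier in free energy (harmonic, 1 M) above the reactant at its lowest located minimum at ωB97M-V/def2-TZVP//B3LYP-D3(BJ)/def2-SVP in the gas phase that comes to 23.7 kcal/mol. The Grimme count on the molar state gives a barrier in free energy (low modes after Grimme, 1 M) above the reactant at its lowest located minimum at ωB97M-V/def2-TZVP//B3LYP-D3(BJ)/def2-SVP in the gas phase that comes to 23.5 kcal/mol.

Then the zero of the count. The path itself begins at its own minimum at the reactant end. Counted from there, the step has a barrier in electronic energy above the minimum at the reactant end of the path at ωB97M-V/def2-TZVP//B3LYP-D3(BJ)/def2-SVP in the gas phase that comes to 22.4 kcal/mol.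

Last, where the step leads. The path ends with a reaction energy of 0.7 kcal/mol in electronic energy between the minima at the two ends of the path at ωB97M-V/def2-TZVP//B3LYP-D3(BJ)/def2-SVP in the gas phase. The same two minima show a reaction energy of 2.4 kcal/mol in electronic energy between the minima at the two ends of the path at B3LYP-D3(BJ)/def2-SVP in the gas phase. The step closes with a reaction energy of 5.9 kcal/mol in electronic energy between the separate, relaxed molecules of the two sides at ωB97M-V/def2-TZVP//B3LYP-D3(BJ)/def2-SVP in the gas phase. The blind forecast of 4.0 kcal/mol for the reaction energy in electronic energy between the separate, relaxed molecules of the two sides at ωB97M-V/def2-TZVP//B3LYP-D3(BJ)/def2-SVP in the gas phase was 1.9 kcal/mol too low, which counts as a hit.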